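Look at the bonds: in `O=[c:3]1[o:4][c:9](-c2ccoc2)[n:6][n:8]1C1CC1>>O=[C:3]=[O:4].c1cc([C:9]#[N+:6][N-:8]C2CC2)co1` you have to break C9-O4 and N8-C3, and between atoms that start apart no new bond forms. What do you see in the reactant? A five-membered ring of C3, O4, C9, N6 and N8. C3 carries a double-bonded oxygen, C9 carries a furan ring and N8 carries a cyclopropyl group. Cut the two bonds and the ring falls into two fragments. One is C3 with its two oxygens, O4 among them, and there C3-O4 rises to a double bond. That fragment leaves as carbon dioxide. The other is the chain of C9, N6 and N8, drawn with a triple bond between C9 and N6, a positive formal charge on N6 and a negative one on N8. The furan ring stays on C9, and the cyclopropyl group stays on N8.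

As drawn, from left to right, this step is a loss of carbon dioxide from a 1,3,4-oxadiazol-2(3H)-one to a nitrile imine.

A drawing carries no energy, so two questions stay open. How high is the saddle point between these two sides? And how far does that number differ from level to level while the structures stay as they are?

The saddle point and the minima on both sides were optimised at B3LYP-D3(BJ)/def2-SVP. Every other level you meet today is a single point on those geometries. For the energies, here the level is B3LYP-D3(BJ)/def2-SVP in the gas phase, energies are told in electronic energy and a barrier is measured from the reactant at its lowest located minimum, save where something else is named.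

Begin with the geometry's own level. How high is the saddle point? The calculation gives a 54.4 kcal/mol barrier in electronic energy above the reactant at its lowest located minimum at B3LYP-D3(BJ)/def2-SVP in the gas phase. And the two ends of the step? Here you have a 46.9 kcal/mol reaction energy in electronic energy between the separate, relaxed molecules of the two sides at B3LYP-D3(BJ)/def2-SVP in the gas phase.

Next comes a level that shares its basis set with the level of the geometries. What does it make of the saddle point? It yields a 54.1 kcal/mol barrier in electronic energy above the reactant at its lowest located minimum at B3LYP/def2-SVP//B3LYP-D3(BJ)/def2-SVP in the gas phase. For the two ends, the computed value is a 41.9 kcal/mol reaction energy in electronic energy between the separate, relaxed molecules of the two sides at B3LYP/def2-SVP//B3LYP-D3(BJ)/def2-SVP in the gas phase. How far is that barrier from your starting number? From B3LYP-D3(BJ)/def2-SVP to B3LYP/def2-SVP//B3LYP-D3(BJ)/def2-SVP the barrier, counted from the reactant at its lowest located minimum, moves by 0.3 kcal/mol: the two values count as about the same; both barriers are in electronic energy in the gas phase.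

Now a third level, again with that basis set, and its answer for the saddle point is a 60.8 kcal/mol barrier in electronic energy above the reactant at its lowest located minimum at PBE0-D3(BJ)/def2-SVP//B3LYP-D3(BJ)/def2-SVP in the gas phase. The two ends stand at a 54.8 kcal/mol reaction energy in electronic energy between the separate, relaxed molecules of the two sides at PBE0-D3(BJ)/def2-SVP//B3LYP-D3(BJ)/def2-SVP in the gas phase. And the shift? From B3LYP-D3(BJ)/def2-SVP to PBE0-D3(BJ)/def2-SVP//B3LYP-D3(BJ)/def2-SVP the barrier, counted from the reactant at its lowest located minimum, rises by 6.4 kcal/mol; both barriers are in electronic energy in the gas phase.

On the last level, which has a basis set of its own, the saddle point comes with a 63.2 kcal/mol barrier in electronic energy above the reactant at its lowest located minimum at M06-2X/6-31G(d)//B3LYP-D3(BJ)/def2-SVP in the gas phase. For the two ends, you now have a 55.4 kcal/mol reaction energy in electronic energy between the separate, relaxed molecules of the two sides at M06-2X/6-31G(d)//B3LYP-D3(BJ)/def2-SVP in the gas phase. What is the shift this time? From B3LYP-D3(BJ)/def2-SVP to M06-2X/6-31G(d)//B3LYP-D3(BJ)/def2-SVP the barrier, counted from the reactant at its lowest located minimum, rises by 8.8 kcal/mol; both barriers are in electronic energy in the gas phase. Outside that comparison, ωB97M-V/def2-TZVP, which benchmarks usually find more accurate, gives this step a barrier of 60.3 kcal/mol and a reaction energy of +50.6 kcal/mol on the same geometries.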